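Read from the structures, the reactant `COC(=O)[C:3]1=[CH:5][C@H:8]2C[C@@H](OC)[C@@H:1]1[O:7][C:6]2=O` carries a methyl ester group on the alkene carbon C3, and C3 is bonded directly to the bridgehead carbon C1, which bears the ring oxygen O7. A methoxy group sits on the saturated carbon next to C1, and a methylene carbon links that carbon to the other bridgehead, C8. The step as drawn is `COC(=O)[C:3]1=[CH:5][C@H:8]2C[C@@H](OC)[C@@H:1]1[O:7][C:6]2=O>>COC(=O)[C:3]1=[CH:1][C@H](OC)C[CH:8]=[CH:5]1.O=[C:6]=[O:7]`. As drawn, from left to right, this step is a retro-Diels-Alder loss of carbon dioxide from the bicyclic adduct of a 2-pyrone and an alkene.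

Three bridges of two atoms each join C1 and C8. One is the alkene pair C3 and C5, with C5 bonded to C8 and bearing one hydrogen. The second is the methoxy-bearing carbon with the methylene carbon. The third is the lactone pair O7 and C6, where C6 is bonded to C8 and also carries a carbonyl oxygen. The first two bridges make up a six-membered carbocycle.

Two bonds break, C8-C6 and C1-O7, and these are the bonds that tie the lactone pair to the bridgeheads. C6 and O7 depart as carbon dioxide, `O=[C:6]=[O:7]`, and O7-C6 rises to a double bond. Within the carbocycle, C5-C3 drops to a single bond, and C8-C5 and C3-C1 each rise to a double bond. The product `COC(=O)[C:3]1=[CH:1][C@H](OC)C[CH:8]=[CH:5]1` is a cyclohexadiene with a conjugated diene, and C1 and C8 are now alkene carbons bearing one hydrogen each.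

Electronic energies in the gas phase, barriers from the reactant at its lowest located minimum; both levels on geometries from B3LYP-D3(BJ)/def2-SVP. -3.4 kcal/mol: by so much this step's barrier moves from B3LYP-D3(BJ)/def2-SVP, 34.5 kcal/mol, to B3LYP-D3(BJ)/def2-TZVP, 31.1 kcal/mol. Of its class 244 steps are computed alike: for them that move has a median of -2.4 kcal/mol, and eight of ten lie between -3.0 kcal/mol and -1.9 kcal/mol: this step lies under the lower end of that span. For a next step of this class computed alike, add the class's median to its barrier at B3LYP-D3(BJ)/def2-SVP and allow 0.6 kcal/mol either way for the barrier at B3LYP-D3(BJ)/def2-TZVP: it held in eight of ten or more of these steps. This step's own barriers, 34.5 kcal/mol at B3LYP-D3(BJ)/def2-SVP and 31.1 kcal/mol at B3LYP-D3(BJ)/def2-TZVP, differ by 3.4 kcal/mol; the class's median added gives a sum of 32.1 kcal/mol, 1.0 kcal/mol away: outside the allowance. The 244 steps counted include this step. This step's barrier is better taken from ωB97M-V/def2-TZVP, which on the same geometries gives 40.4 kcal/mol.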